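`C=C[N:7]=[N+:8]=[N-:4].COC[C:3]1=[CH:2]CCC1`

Five atoms make up the ring in which the bonds change: N7, N8 and N4 of the azide `C=C[N:7]=[N+:8]=[N-:4]`, and C2 and C3 of the cyclopentene `COC[C:3]1=[CH:2]CCC1`. Reading along the azide chain, N7 carries the vinyl group, N8 stands in the middle and N4 is the bare end. On the alkene, C3 carries the methoxymethyl group and C2 carries a hydrogen. The azide has two different ends and so does the alkene, and as a synthetic chemist I have to draw both ways of lining them up.

One way is `C=C[N:7]=[N+:8]=[N-:4].COC[C:3]1=[CH:2]CCC1>>C=C[N:7]1[N:8]=[N:4][C@@:3]2(COC)CCC[C@@H:2]12`. Here N7-C2 forms and N4-C3 forms, and the carbon with the methoxymethyl group ends up on the terminal nitrogen, giving `C=CN1N=N[C@@]2(COC)CCC[C@@H]12`. The other way is `C=C[N:7]=[N+:8]=[N-:4].COC[C:3]1=[CH:2]CCC1>>C=C[N:7]1[N:8]=[N:4][C@@H:2]2CCC[C@:3]12COC`. Here N7-C3 forms and N4-C2 forms, and that same carbon ends up on the substituted nitrogen, the one with the vinyl group, giving `C=C[N:7]1[N:8]=[N:4][C@@H:2]2CCC[C@@:3]21COC`. I will call these the terminal nitrogen path and the substituted nitrogen path. Each product has a new five-membered ring of N7, N8, N4, C2 and C3, sharing C2-C3 with the old carbon ring. On both paths C2-C3 drops to a single bond and N7-N8 drops to a single bond.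

For anyone choosing a route, the open questions are these. How far along is each path at its transition state? How high is each barrier? Which pairing, if either, has the lower one? What charges do C2 and C3 carry at the top? Which product comes out lower in energy?

Start at the transition state of each path. For all talk of bond progress and charge, the bond orders are of Wiberg's kind, in the IAO basis and the charges are IAO charges, at B3LYP-D3(BJ)/def2-SVP. With that settled, the transition state is early in both paths.

Both paths set out from the same two molecules. For the heights, unless something else is named, barriers are counted from the separated molecules and given in electronic energy, in the gas phase, at ωB97M-V/def2-TZVP//B3LYP-D3(BJ)/def2-SVP. The barrier in electronic energy above the separated molecules at ωB97M-V/def2-TZVP//B3LYP-D3(BJ)/def2-SVP in the gas phase on the methoxymethyl-bearing carbon at substituted nitrogen path, 17.7 kcal/mol, and that on the methoxymethyl-bearing carbon at terminal nitrogen path, 18.0 kcal/mol, are about the same. Put as a gap, the barrier in electronic energy above the separated molecules at ωB97M-V/def2-TZVP//B3LYP-D3(BJ)/def2-SVP in the gas phase of the methoxymethyl-bearing carbon at terminal nitrogen path and that of the methoxymethyl-bearing carbon at substituted nitrogen path lie 0.3 kcal/mol apart, which counts as about the same. The methoxymethyl-bearing carbon at substituted nitrogen path and the methoxymethyl-bearing carbon at terminal nitrogen path lie too close to name a winner.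

Next I look at the two transition states themselves. The two paths are about the same in the mean share of their change in bond order that the two forming bonds have made, the charge on N7, the charge on N4 and the synchronicity, all at the transition state. What I can still set side by side are the charges on the two alkene carbons, the atoms that meet a different nitrogen on each path. On the terminal nitrogen path the bonds being made are N7-C2 and N4-C3. That structure shows a charge of -0.10 e on C2 at the transition state of the methoxymethyl-bearing carbon at terminal nitrogen path and a charge of -0.01 e on C3. On the substituted nitrogen path the bonds being made are N7-C3 and N4-C2. That structure shows a charge of -0.14 e on C2 at the transition state of the methoxymethyl-bearing carbon at substituted nitrogen path and a charge of 0.03 e on C3.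

That leaves the two products drawn at the start. The reaction energy in electronic energy between the separate, relaxed molecules of the two sides at ωB97M-V/def2-TZVP//B3LYP-D3(BJ)/def2-SVP in the gas phase on the methoxymethyl-bearing carbon at terminal nitrogen path, -39.2 kcal/mol, is lower than that on the methoxymethyl-bearing carbon at substituted nitrogen path, -37.1 kcal/mol. As a last comparison, the barrier in electronic energy above the separated molecules at B3LYP-D3(BJ)/def2-SVP in the gas phase on the methoxymethyl-bearing carbon at substituted nitrogen path, 10.8 kcal/mol, and that on the methoxymethyl-bearing carbon at terminal nitrogen path, 11.1 kcal/mol, are about the same.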